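The question: for the step `COC(=O)[c:1]1c(=O)o[cH:3][cH:4][cH:7]1.CC(=O)N[CH:5]=[CH2:2]>>COC(=O)[C@@:1]12C(=O)O[C@@H:3]([CH:4]=[CH:7]1)[CH2:2][C@H:5]2NC(C)=O`, how high is the barrier, how long are the two forming bonds at the transition state, and how far along the path does that transition state stand?

The forecaster reasoned from the structures that the pyrone ring would act as the four-carbon diene, with C1, C7, C4 and C3 as its carbons, and that the C5-C2 double bond would supply the two-carbon partner.

As drawn, from left to right, this step is a Diels-Alder reaction of a 2-pyrone with an alkene.

Partner A is `COC(=O)[c:1]1[cH:7][cH:4][cH:3]oc1=O`, which bears C1, C3, C4 and C7, and partner B is `[CH2:2]=[CH:5]NC(C)=O`, which bears C2 and C5. C1 carries the methyl ester group and is bonded to the lactone carbonyl carbon and to C7, while C3 is bonded to the ring oxygen and to C4. In partner B, C5 carries the acetamide nitrogen and C2 is the terminal methylene end. Two bonds form, C1-C5 and C3-C2. As drawn, C7-C4 rises to a double bond, while C1-C7, C4-C3 and C5-C2 each drop to a single bond. The product is a bridged bicyclic lactone, and C1 becomes a quaternary carbon.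

The forecaster reasoned that the lactone carbonyl and the ester group on C1 would make partner A strongly electron-poor. It reasoned that the nitrogen lone pair would push density onto C2, and that this carbon would be the nucleophilic end of partner B. It expected the strongest orbital interaction to run between C2 and C3. The forecaster pictured a markedly uneven saddle point, with C3-C2 near a bond and C1-C5 still long and scarcely engaged. The forecaster inferred an early transition state from the gap between those two lengths and from a diene that would be only partly distorted. It judged that the good polarity match and the strong donor would keep the barrier from being high. It thought that the quaternary carbon forming at C1 and the loss of the pyrone's ring character would keep the barrier from being very low. It assumed that dispersion corrections would stabilise the compact transition structure.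

Now to the calculation. The level is PBE0-D3(BJ)/def2-TZVP//B3LYP-D3(BJ)/def2-SVP in the gas phase and the energies are given in electronic energy, unless something else is named; a barrier is counted from the separated molecules. The step as a whole has a reaction energy in electronic energy between the separate, relaxed molecules of the two sides at PBE0-D3(BJ)/def2-TZVP//B3LYP-D3(BJ)/def2-SVP in the gas phase that comes to -27.2 kcal/mol.

The frontier orbitals of the separate molecules come next: partner A has the LUMO of partner A at -2.5 eV at B3LYP-D3(BJ)/def2-SVP, and partner B has the HOMO of partner B at -6.3 eV at B3LYP-D3(BJ)/def2-SVP. The gap from the HOMO of partner A to the LUMO of partner B at B3LYP-D3(BJ)/def2-SVP, 6.6 eV, is larger than the gap from the HOMO of partner B to the LUMO of partner A at B3LYP-D3(BJ)/def2-SVP, 3.9 eV. Charges are IAO charges and bond orders are Wiberg bond orders in the IAO basis, at B3LYP-D3(BJ)/def2-SVP. At the saddle point, partner A has taken up 0.25 e of charge at the transition state, and partner B has given up 0.25 e of charge at the transition state.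

The energy of the saddle point can be split by partner: the 23.1 kcal/mol of electronic energy to distort partner A, the 10.1 kcal/mol of electronic energy to distort partner B and the electronic interaction energy of -26.1 kcal/mol between them add up to the barrier of 7.1 kcal/mol in electronic energy above the separated molecules at B3LYP-D3(BJ)/def2-SVP in the gas phase. In the calculation, the barrier in electronic energy above the separated molecules in the gas phase, always with the saddle point and the minima on both sides as optimised at B3LYP-D3(BJ)/def2-SVP, comes to 7.1 kcal/mol at B3LYP-D3(BJ)/def2-SVP, 20.1 kcal/mol at B3LYP/6-31G(d), 7.4 kcal/mol at B3LYP-D3(BJ)/6-31G(d), 10.6 kcal/mol at ωB97X-D/def2-SVP and 9.7 kcal/mol at PBE0-D3(BJ)/def2-TZVP. The blind forecast of 16.0 kcal/mol for the barrier in electronic energy above the separated molecules at PBE0-D3(BJ)/def2-TZVP//B3LYP-D3(BJ)/def2-SVP in the gas phase was 6.3 kcal/mol too high.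

The geometry comes next. The saddle point has a single imaginary frequency of 519i cm-1. The optimised structure has a C1-C5 distance of 2.68 Å at the transition state, and the forecast of 2.75 Å for C1-C5 was 0.07 Å too long, which counts as a hit. Its partner bond comes in as a C3-C2 distance of 1.95 Å. The forecast of 2.05 Å for C3-C2 was 0.10 Å too long, which counts as a hit. For comparison, the finished bonds come to a C1-C5 distance of 1.60 Å at the product end of the path and a C3-C2 distance of 1.54 Å.

How far have the bonds come? The saddle point carries a bond order of 0.17 for C1-C5 at the transition state and a bond order of 0.52 for C3-C2. Around the old ring the calculation has a bond order of 1.53 for C7-C4, a bond order of 1.32 for C1-C7 and a bond order of 1.24 for C4-C3. The old double bond of partner B carries a bond order of 1.39 for C5-C2. C1-C5 has covered 19% of the way to its product bond order, and C3-C2 has covered 53% of the way to its product bond order. On average the two forming bonds stand at 36% of their change in bond order. The blind forecast that the transition state would be early holds: the transition state is early.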